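The bonds to make and break in `C[Si](C)(C)O[CH2:5][C:9](=O)[N:4]=[N+:8]=[N-:2]>>C[Si](C)(C)O[CH2:5][N:4]=[C:9]=O.[N:8]#[N:2]` are these: C5-N4 forms, C5-C9 breaks and N4-N8 breaks. That is the bookkeeping of a Curtius rearrangement of an acyl azide, drawn as a single step. Look at the starting material, `C[Si](C)(C)O[CH2:5][C:9](=O)[N:4]=[N+:8]=[N-:2]`. At one end stands a trimethylsilyl ether: silicon with three methyl groups, then oxygen, then the methylene carbon C5. C5 is joined by a single bond to the carbonyl carbon C9, and C9 carries the azide through N4. The azide runs N4, N8, N2, with double bonds along the chain as drawn, a positive formal charge on N8 and a negative one on N2.

For a chemist the whole job comes down to one shift: the silyloxymethyl group comes off C9 and lands on N4, the nitrogen right beside it. The silicon, its methyl groups and the oxygen are spectators in both drawings. In `C[Si](C)(C)O[CH2:5][N:4]=[C:9]=O`, N4 is held to C5 by a single bond, and C9-N4 rises to a double bond. C9 keeps its oxygen and ends up with two double bonds, which makes the product an isocyanate. N8 and N2 go off as `[N:8]#[N:2]`, nitrogen gas, and N8-N2 rises to a triple bond. Both formal charges of the azide are gone in the products, and one molecule has become two.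

How high is the pass for this shift? Each number in a solvent rests on single points at the gas-phase geometries, in electronic energy at B3LYP-D3(BJ)/def2-SVP, and is set against the gas phase; the barrier is counted from the minimum at the reactant end of the path; up to 0.5 kcal/mol counts as about the same. The calculation gives the step a barrier of 33.6 kcal/mol in the gas phase. For acetonitrile, the conductor-like model lowers the barrier by 0.3 kcal/mol; SMD raises it by 0.2 kcal/mol: both count as about the same as in the gas phase. For toluene, the conductor-like model lowers the barrier by 0.2 kcal/mol; SMD raises it by 0.2 kcal/mol: both count as about the same as in the gas phase. In the conductor-like model the barrier comes out about the same in acetonitrile and in toluene: 0.1 kcal/mol apart. Charges are IAO charges. The labelled atoms as drawn are the methylene carbon C5, the carbonyl carbon C9 and the three azide nitrogens N4, N8 and N2, and at them C5-N4 forms, C5-C9 breaks, N4-N8 breaks, C9-N4 rises to a double bond and N8-N2 rises to a triple bond. At the transition state the labelled atoms bear 0.38 e less charge, signs aside, than at the reactant end of the path. Of every 100 steps computed alike whose labelled atoms bear over 0.10 e less charge, signs aside, at the transition state, acetonitrile in the conductor-like model lowers the barrier in 31, leaves it about the same in 36 and raises it in 33: this step is one of the 36 with about the same barrier; in SMD acetonitrile leaves this step's barrier about the same.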